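Here is the reaction as drawn, and your job is to begin with the groups that sit on the reacting atoms: `C[N:6]1[C:7](=[O:8])[C:2](=O)[C:9](Cl)=[C:3]1C1CCC1>>C/[N:6]=[C:3](\C1CCC1)[C:9](Cl)=[C:2]=O.[C-:7]#[O+:8]`. As drawn, from left to right, this step is a loss of carbon monoxide from a pyrrole-2,3-dione to an imidoylketene.

What do you see on the left? You see a five-membered ring of N6, C7, C2, C9 and C3. N6 carries a methyl group, and C3 carries a cyclobutyl group. C7 and C2 are neighbouring carbonyl carbons, with O8 on C7. C9 carries chlorine and shares the ring's one carbon-carbon double bond with C3.

And on the right? You see two molecules. One is carbon monoxide, made up of C7 and O8. The other is an open chain, with N6 as an imine nitrogen on C3 and with C9 linking C3 to the ketene carbon C2.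

Which bonds are gone? N6-C7 breaks and C7-C2 breaks, and the ring opens. Which bonds are new? No bond forms between atoms that were apart on the left; the new bonds are new in order alone. N6-C3 rises to a double bond, C2-C9 rises to a double bond and C7-O8 rises to a triple bond, while C9-C3 drops to a single bond.

One set of geometries, optimised at B3LYP-D3(BJ)/def2-SVP, serves both levels; by reaction energy is meant the difference between the separate, relaxed molecules of the two sides; the energies are electronic, in the gas phase. From B3LYP/def2-SVP to B3LYP-D3(BJ)/def2-SVP this step's reaction energy goes from 44.8 kcal/mol to 48.6 kcal/mol, a shift of +3.8 kcal/mol. In this class, with 226 steps counted, shifts run from +3.4 kcal/mol to +4.2 kcal/mol in eight cases of ten, with a median of +3.9 kcal/mol; this step is among those counted and lies inside that span. As to a further step of the class, the class's rule gives that step's reaction energy at B3LYP-D3(BJ)/def2-SVP as the one at B3LYP/def2-SVP plus 3.9 kcal/mol; 0.5 kcal/mol is the margin (how far that span reaches from its median); that margin is on the change of level alone. On this step: 44.8 kcal/mol plus 3.9 kcal/mol gives 48.7 kcal/mol; the value computed at B3LYP-D3(BJ)/def2-SVP is 48.6 kcal/mol; the difference, 0.1 kcal/mol, is inside the margin. B3LYP-D3(BJ)/def2-SVP puts this step's reaction energy too high: on the same geometries ωB97M-V/def2-TZVP gives +39.5 kcal/mol.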